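Reading this as a synthetic chemist, I start with what both paths share. The same two molecules go in: the ring diene `C1=CCC=C1` and the trans alkene `O=C/C=C/C(F)(F)F`, with an aldehyde group at one alkene carbon and a trifluoromethyl group at the other. With labels on the reacting atoms they read `C1[CH:4]=[CH:2][CH:1]=[CH:6]1` and `O=C/[CH:9]=[CH:8]/C(F)(F)F`. C4 and C6 are the end carbons of the diene; C9 holds the aldehyde group and C8 the trifluoromethyl group.

The drawing tells me what must change. Two bonds form, C4-C9 and C6-C8. C9-C8 drops to a single bond, C4-C2 and C1-C6 each drop to a single bond, and C2-C1 rises to a double bond. The ring methylene of the diene ends up as a single-carbon bridge between C4 and C6. On each path the reacting atoms C4, C2, C1, C6, C8 and C9 make a ring of six atoms at the transition state, and in that transition state the aldehyde carbonyl is s-cis to the reacting C9-C8 double bond.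

The list of bonds is identical for the two paths. They part by name: exo and endo. The exo path leads to `O=C[C@@H:9]1[C@@H:8](C(F)(F)F)[C@H:6]2[CH:1]=[CH:2][C@@H:4]1C2`, the endo path to `O=C[C@H:9]1[C@H:8](C(F)(F)F)[C@H:6]2[CH:1]=[CH:2][C@@H:4]1C2`. These two products have the same atoms joined in the same way and differ in the arrangement at C8 and C9.

A word on the yardstick for the bonds in play: the bond orders are of Wiberg's kind, in the IAO basis, at B3LYP-D3(BJ)/def2-SVP. Three things are open. How far have C4-C9 and C6-C8 come at each transition state? How high is each barrier from the shared starting pair? Which of the two new bonds is further along on each path?

Starting with the exo path, the optimised structure has lengths of 2.44 Å for C4-C9 and 2.10 Å for C6-C8 at the exo transition state. The endo path brings its own pair of distances, and the calculation has lengths of 2.49 Å for C4-C9 and 2.08 Å for C6-C8 at the endo transition state.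

With the geometries in hand, the energies come next. What follows is electronic energy at ωB97M-V/def2-TZVP on geometries from B3LYP-D3(BJ)/def2-SVP in the gas phase wherever nothing else is named, with each barrier counted from the separated molecules. Here the two barriers stand side by side: from the endo path to the exo path the barrier in electronic energy above the separated molecules at ωB97M-V/def2-TZVP//B3LYP-D3(BJ)/def2-SVP in the gas phase goes down by 1.2 kcal/mol, from 9.7 kcal/mol to 8.5 kcal/mol. For the fork set out above, the exo path is favoured over the endo path, of the paths computed.

What sets the two transition states apart? The bond to look at is C4-C9, the one that joins the diene to the carbon holding the aldehyde group. C4-C9 at the endo transition state, 2.49 Å, is longer than that bond at the exo transition state, 2.44 Å. Does the order of the two new bonds change between the paths? At the exo transition state, C6-C8 is further along than C4-C9, and at the endo transition state, C6-C8 is further along than C4-C9. Where on the road from molecules to product do the two saddle points sit? The transition state is early in both paths. Three other measures go side by side: the two paths are about the same in the C6-C8 distance, the share of its change in bond order that C4-C9 has made and the share of its change in bond order that C6-C8 has made, all at the transition state.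

What of the products themselves, the two arrangements at C8 and C9? The reaction energy in electronic energy between the separate, relaxed molecules of the two sides at ωB97M-V/def2-TZVP//B3LYP-D3(BJ)/def2-SVP in the gas phase on the endo path, -33.8 kcal/mol, and that on the exo path, -33.8 kcal/mol, are about the same. A second pair of barriers stands beside the ones above: the barrier in electronic energy above the separated molecules at B3LYP-D3(BJ)/def2-SVP in the gas phase on the endo path, 2.7 kcal/mol, is higher than that on the exo path, 1.5 kcal/mol.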